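`C[SiH:1](C)[O:8]/[CH:6]=[CH:7]\[C:5](c1cccc(C#N)c1)=[O:4]`

Start with the silicon. Si1 carries two methyl groups and one hydrogen, and its fourth bond goes to O8. O8 sits on C6, a vinylic carbon with one hydrogen, and C6 is double-bonded to C7, which also has one hydrogen. C7 is joined to C5, and C5 holds O4 as a ketone oxygen and also carries a benzene ring, with a cyano group meta to the point where that ring meets C5. As drawn, O8 and C5 stand cis across the C7-C6 double bond. So the three-carbon chain C5, C7, C6 has an oxygen at each end: O8 bears silicon, O4 bears nothing beyond C5. The reaction as drawn: `C[SiH:1](C)[O:8]/[CH:6]=[CH:7]\[C:5](c1cccc(C#N)c1)=[O:4]>>C[SiH:1](C)[O:4]/[C:5](c1cccc(C#N)c1)=[CH:7]\[CH:6]=[O:8]`. The step drawn here, read from left to right, is a 1,5-shift of a silyl group between the two oxygens of a silyl enol ether of a 1,3-dicarbonyl compound.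

Reactant and product are isomers, with the same atoms on both sides. The dimethylsilyl group changes oxygen: the O8-Si1 bond breaks and the O4-Si1 bond forms. Si1 keeps its two methyl groups and its hydrogen. In the chain, C5-C7 rises to a double bond and C6-O8 rises to a double bond, while O4-C5 drops to a single bond and C7-C6 drops to a single bond. The benzene ring stays on C5, and the cyano group stays on that ring. New in the product: O4 now links Si1 to C5, C5 is an enol carbon bearing O4 and the ring, and C6 with its hydrogen is an aldehyde carbon bearing O8. As drawn, O4 and C6 stand cis across the new double bond.

Counted from the reactant at its lowest located minimum: electronic energies, gas phase, geometries from B3LYP-D3(BJ)/def2-SVP throughout. From M06-2X/def2-TZVP to ωB97M-V/def2-TZVP this step's barrier goes from 9.3 kcal/mol to 8.0 kcal/mol: by -1.3 kcal/mol. The 96 steps of its class computed alike show -1.3 kcal/mol in the median for that change, eight of ten between -1.8 kcal/mol and -0.6 kcal/mol: this step lies inside that span. In eight of ten or more of these steps the class's median, added to the barrier at M06-2X/def2-TZVP, gave the barrier at ωB97M-V/def2-TZVP to within 0.7 kcal/mol: on a next step of the class computed alike allow for that much. For this step too the sum came within the allowance: 8.0 kcal/mol, 0.0 kcal/mol from its barrier at ωB97M-V/def2-TZVP; with nothing added the two barriers lie 1.3 kcal/mol apart; this step is itself among the 96 steps counted.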